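Note to self, ketene plus chloroketene. Bonds to make in `O=[C:7]=[CH2:6].ClC=[C:1]=[O:9]>>O=[C:7]1[CH2:6]/[C:1](=C/Cl)[O:9]1`: C6-C1 forms and C7-O9 forms. C6-C7 drops to a single bond, and C1-O9 drops to a single bond. Every atom of the two reactants ends up in the one product, and neither side carries a formal charge as drawn.

Now the partners, straight from the structures. `[CH2:6]=[C:7]=O` is ketene: C6 is its methylene carbon, and C7 is the middle carbon of the cumulated chain, double-bonded to C6 on one side and to its own oxygen on the other. `[O:9]=[C:1]=CCl` is chloroketene: C1 is its middle carbon, double-bonded to O9 on one side and to the chlorine-bearing carbon on the other.

So each partner gives up a different kind of double bond. From ketene it is the carbon-carbon double bond, C6-C7. From chloroketene it is the carbon-oxygen double bond, C1-O9.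

Walk round the connections in the product: C6 is joined to C1, C1 to O9, O9 to C7, and C7 back to C6. That walk closes on itself, so `O=[C:7]1[CH2:6]/[C:1](=C/Cl)[O:9]1` holds a four-membered ring made of C7, C6, C1 and O9.

What stays outside the ring? C7 keeps the double bond to its own oxygen, so it ends as the carbonyl carbon of a lactone, with O9 as the ring oxygen. C1 keeps its double bond to the chlorine-bearing carbon, and that double bond now stands exocyclic on the ring. C6 becomes a ring methylene group between C7 and C1. The chlorine and the hydrogens stay on the carbons that carry them in the reactants.

No structure was relaxed in a solvent: each number there rests on single points at the gas-phase geometries and is set against the gas phase; energies are electronic, at B3LYP-D3(BJ)/def2-SVP, the barrier counted from the complex of the two partners; 0.5 kcal/mol or less counts as about the same. The calculation gives this step a barrier of 17.2 kcal/mol in the gas phase. For acetonitrile, the conductor-like model lowers the barrier by 9.8 kcal/mol; SMD lowers it by 10.3 kcal/mol. For toluene, the conductor-like model lowers the barrier by 5.1 kcal/mol; SMD lowers it by 4.8 kcal/mol. Acetonitrile leaves the barrier 4.7 kcal/mol below where toluene leaves it, both in the conductor-like model. By charge is meant the IAO charge. The labelled atoms as drawn are C6 and C7 of ketene and C1 and O9 of chloroketene: C6-C1 forms, C7-O9 forms, C6-C7 drops to a single bond and C1-O9 drops to a single bond. Signs aside, the labelled atoms bear about as much charge at the transition state as at the reactant end of the path. Take 100 steps computed alike whose labelled atoms bear about as much charge, signs aside, at the transition state: acetonitrile in the conductor-like model lowers the barrier in 51 of them, leaves it about the same in 33 and raises it in 16; this step is among the 51 with the lower barrier; in SMD acetonitrile lowers this step's barrier.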